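How much of the new ring exists when this step reaches its saddle point?

The step as drawn is `CCC(=O)[C:7]#[N+:2][N-:1]C.C/[CH:3]=[N:6]/C>>CCC(=O)[C:7]1=[N:2][N:1](C)[C@H:3](C)[N:6]1C`.

As drawn, from left to right, this step is a 1,3-dipolar cycloaddition of a nitrile imine to an imine.

Partner A is `CCC(=O)[C:7]#[N+:2][N-:1]C`, which bears N1, N2 and C7, and partner B is `C/[CH:3]=[N:6]/C`, which bears C3 and N6.

Start with what the drawing demands. Partner A is a three-atom chain: C7 is triply bonded to N2, which carries the formal positive charge, and N2 is joined to N1, which carries the formal negative charge and a methyl group. C7 also bears a carbonyl group that ends in an ethyl group. Partner B has a carbon-nitrogen double bond between C3 and N6, with a methyl group on each of these atoms and a hydrogen on C3.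

Two bonds form: C7-N6 and N1-C3. A ring of five atoms closes, made of C7, N2, N1, C3 and N6. N6-C3 drops to a single bond, and C7-N2, triple in the reactant, is double in the product. The two ends of the chain carry different groups: the carbonyl group on C7, the methyl group on N1. Do both new bonds grow at one pace, or does one end of the chain reach its partner atom sooner?

The optimised saddle point has 2.10 Å for C7-N6 and 2.81 Å for N1-C3 at the transition state. The finished ring has C7-N6 measuring 1.41 Å at the product end of the path and N1-C3 measuring 1.47 Å.

How far has each new bond come in electronic terms? Here, bond orders are Wiberg bond orders in the IAO basis and charges are IAO charges, at B3LYP-D3(BJ)/def2-SVP. The saddle point shows a C7-N6 bond order of 0.28 at the transition state and an N1-C3 bond order of 0.06. C7-N6 has covered 26% of the way to its product bond order, and N1-C3 has covered 5% of the way to its product bond order. At the transition state, N1-C3 is less advanced than C7-N6. For the step as a whole, the calculation assigns a synchronicity of 0.34 at the transition state.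

What has become of the bonds already present in partner A and partner B? The same structure has a C7-N2 bond order of 1.93 at the transition state, an N6-C3 bond order of 1.82 and an N2-N1 bond order of 1.50.

Where between the two ends of the path does this point lie? The two forming bonds have made 16% of their change in bond order on average, and the transition state is early.

Which partner gives electrons as the bonds begin? Partner B has given up 0.17 e of charge at the transition state, and partner A has taken up 0.17 e of charge at the transition state. Between the frontier orbitals, the gap from the HOMO of partner B to the LUMO of partner A at B3LYP-D3(BJ)/def2-SVP, 5.2 eV, is smaller than the gap from the HOMO of partner A to the LUMO of partner B at B3LYP-D3(BJ)/def2-SVP, 6.5 eV.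

What does it cost to bend each partner into shape? For the energies that now enter, unless something else is named, barriers are counted from the complex of the two partners and given in electronic energy, in the gas phase, at ωB97M-V/def2-TZVP//B3LYP-D3(BJ)/def2-SVP. The electronic distortion energy of partner B at B3LYP-D3(BJ)/def2-SVP in the gas phase, 0.5 kcal/mol, is smaller than that of partner A, 13.3 kcal/mol. Set against this cost is an electronic interaction energy of -15.5 kcal/mol between the two distorted partners at the transition state at B3LYP-D3(BJ)/def2-SVP in the gas phase.

How high is the pass itself? The calculation gives a 10.2 kcal/mol barrier above the complex of the two partners, in electronic energy at ωB97M-V/def2-TZVP//B3LYP-D3(BJ)/def2-SVP in the gas phase.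

And where does the step end? Closing the ring brings a reaction energy of -51.4 kcal/mol between the minima at the two ends of the path, in electronic energy at ωB97M-V/def2-TZVP//B3LYP-D3(BJ)/def2-SVP in the gas phase.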